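`[CH:3]#[N+:6][CH2-:5].C=CC[CH:9]=[CH2:4]>>C=CC[C@H:9]1[CH:3]=[N:6][CH2:5][CH2:4]1`

`[CH:3]#[N+:6][CH2-:5].N#CC[CH:9]=[CH2:4]>>N#CC[C@H:9]1[CH:3]=[N:6][CH2:5][CH2:4]1`

Each of the two reactions drawn here, read from left to right, is a 1,3-dipolar cycloaddition of a nitrile ylide to an alkene.

What stays the same in both reactions is the nitrile ylide: C3, a carbon with one hydrogen, is triple-bonded to N6, which bears the positive charge, and N6 is bonded to C5, a methylene carbon with the negative charge. Each alkene partner has C9 double-bonded to C4, a terminal methylene carbon. In the allyl member and the cyanomethyl member alike, two bonds form: C3-C9 forms, C5-C4 forms, and C9-C4 drops to a single bond; as drawn, nothing breaks. The one changed group stands directly on C9, an atom that takes on a new bond: an allyl group in the allyl member, a cyanomethyl group in the cyanomethyl member. Each product is a five-membered ring of C9, C3, N6, C5 and C4 with a carbon-nitrogen double bond, and it carries its group on C9.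

Each structure is optimised at B3LYP-D3(BJ)/def2-SVP, and the harmonic frequencies are computed on it at the same level; no lower barrier is named where the two lie within 1.0 kcal/mol; the level and the medium stay the same throughout: B3LYP-D3(BJ)/def2-SVP, in the gas phase; both members' barriers are counted from the separated molecules; the zero-point-corrected energy is the electronic energy plus the zero-point energy of the harmonic vibrations.

The allyl member's barrier stands at 5.5 kcal/mol and the cyanomethyl member's at 2.4 kcal/mol in electronic energy: the two lie 3.1 kcal/mol apart, and the cyanomethyl member has the lower barrier.

The allyl member comes to a barrier of 7.0 kcal/mol in the zero-point-corrected energy, the cyanomethyl member to one of 4.1 kcal/mol; between the two lies a gap of 2.9 kcal/mol, the cyanomethyl member being the lower.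

With the change of the kind of energy the allyl member's barrier moves by +1.5 kcal/mol and the cyanomethyl member's by +1.7 kcal/mol; the gap between the two, counted as the cyanomethyl member's barrier less the allyl member's, changes from -3.1 kcal/mol to -2.9 kcal/mol, by 0.2 kcal/mol.

Taking the counted pairs of the class together, 84 pairs of 96 reactions, by size, the median move is 1.3 kcal/mol for a barrier and 0.1 kcal/mol for a gap, and eight gaps of ten move by 0.3 kcal/mol or less; the order that is called in electronic energy, in 57 pairs, stands in the zero-point-corrected energy in 56, is turned round in none and is too close to call in 1; this pair is one of those counted.

Turning to a further pair of the class, the gap in electronic energy stands for the gap in the zero-point-corrected energy, give or take 0.3 kcal/mol in eight cases of ten; a barrier by itself moves by 1.3 kcal/mol in the median, at least twice as far as a gap (0.1 kcal/mol); how true the harmonic treatment is lies outside these numbers.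

With 0.2 kcal/mol, the move of this pair's gap lies within the allowance of 0.3 kcal/mol; the order of the two holds, with the cyanomethyl member the lower in electronic energy as in the zero-point-corrected energy.

How often such an estimate holds was counted on some computed cases of the class; for further cases it may hold less often.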